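We have one bond to make and one to break in `O=[S@@:4](C1OCCO1)[O:1][CH2:9][C:8](Cl)=[CH2:6]>>O=[S:4](C1OCCO1)([CH2:6][C:8](Cl)=[CH2:9])=[O:1]`: C6-S4 forms and C9-O1 breaks. Let us read the left side slowly. S4 carries a doubly bonded oxygen, the carbon of a five-membered ring with two ring oxygens, and O1. O1 is bonded to C9, C9 is bonded to C8, and C8 bears the chlorine and a double bond to C6. On the right side, the sulfur holds C6 and two doubly bonded oxygens, one of them O1. C8-C9 rises to a double bond, C6-C8 drops to a single bond, and O1-S4 rises to a double bond. The three-carbon chain ends up on sulfur through its other end. The step drawn here, read from left to right, is a [2,3] rearrangement of an allyl sulfinate to an allyl sulfone. The reacting atoms are S4, O1, C9, C8 and C6, and at the saddle point they form a ring of five atoms.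

The saddle point and the minima on both sides were optimised at B3LYP-D3(BJ)/def2-SVP, and every other level here is a single point on those structures. Three questions stand on the board. How high is this saddle point above the sulfinate? Where does the sulfone lie against the sulfinate? How far do those numbers differ from level to level?

Let us start with the level that found the structures. What follows is electronic energy at B3LYP-D3(BJ)/def2-SVP in the gas phase, with each barrier counted from the reactant at its lowest located minimum, wherever nothing else is named. For the climb to the saddle point, the calculation gives a 36.2 kcal/mol barrier at B3LYP-D3(BJ)/def2-SVP in the gas phase, in electronic energy, above the reactant at its lowest located minimum. Beside that barrier we write a 4.3 kcal/mol reaction energy at B3LYP-D3(BJ)/def2-SVP in the gas phase, in electronic energy, between the reactant and the product, each at its lowest located minimum.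

We turn to the next level on the board, a single point on those structures. Here the saddle point stands at a 30.5 kcal/mol barrier at PBE0-D3(BJ)/def2-TZVP//B3LYP-D3(BJ)/def2-SVP in the gas phase, in electronic energy, above the reactant at its lowest located minimum. The two ends of the step come out with a -12.3 kcal/mol reaction energy at PBE0-D3(BJ)/def2-TZVP//B3LYP-D3(BJ)/def2-SVP in the gas phase, in electronic energy, between the reactant and the product, each at its lowest located minimum. Going from B3LYP-D3(BJ)/def2-SVP to PBE0-D3(BJ)/def2-TZVP//B3LYP-D3(BJ)/def2-SVP, in electronic energy in the gas phase, lowers the barrier, counted from the reactant at its lowest located minimum, by 5.7 kcal/mol.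

A last level remains, again a single point on those structures. On the board goes a 37.7 kcal/mol barrier at ωB97M-V/def2-TZVP//B3LYP-D3(BJ)/def2-SVP in the gas phase, in electronic energy, above the reactant at its lowest located minimum. The two ends of the step carry a -8.7 kcal/mol reaction energy at ωB97M-V/def2-TZVP//B3LYP-D3(BJ)/def2-SVP in the gas phase, in electronic energy, between the reactant and the product, each at its lowest located minimum. Going from B3LYP-D3(BJ)/def2-SVP to ωB97M-V/def2-TZVP//B3LYP-D3(BJ)/def2-SVP, in electronic energy in the gas phase, raises the barrier, counted from the reactant at its lowest located minimum, by 1.5 kcal/mol.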